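Which bonds change, and between which named atoms, in the step `C[C:7]1=[CH:1][CH2:6][CH:8]=[C:4](c2cccc(F)c2)[CH2:9]1>>C[c:7]1[cH:1][cH:6][cH:8][c:4](-c2cccc(F)c2)[cH:9]1.[H][H]`?

As drawn, from left to right, this step is a loss of dihydrogen from a cyclohexa-1,4-diene to an arene.

C9 is a ring methylene carbon between C7, which bears the methyl group, and C4, which bears the fluorophenyl group, whose fluorine stands meta to the carbon attached to C4. C6 is the other ring methylene carbon, between C1 and C8, each of which carries one hydrogen. C9 and C6 lie opposite each other in the six-membered ring of the reactant, with H9 on C9 and H6 on C6. The product arene has the methyl and fluorophenyl groups meta to each other on its ring, and the second product is dihydrogen. Two bonds break, C9-H9 and C6-H6, and one forms, H9-H6. C6-C1, C6-C8, C7-C9 and C9-C4 are drawn single in the diene, C1-C7 and C4-C8 double; in the arene each of these is an arene ring bond.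

Each barrier stands above the reactant at its lowest located minimum; one level serves throughout, B3LYP-D3(BJ)/def2-SVP, and the energies are electronic; no structure was relaxed in a solvent model: each such model acts on the gas-phase geometries as they are.

This step's barrier is 46.3 kcal/mol in the gas phase and 46.0 kcal/mol in a conductor-like polarizable continuum model of acetonitrile; the shift with the change of medium is -0.3 kcal/mol.

Looking at all 117 counted steps of this class, the barrier shifts by a median of -0.3 kcal/mol, in eight of ten steps by -0.5 kcal/mol to -0.1 kcal/mol; this step is one of the counted; it lies within that span.

Where a further step of this class comes in, its barrier in the gas phase less 0.3 kcal/mol stands for the one in the conductor-like model of acetonitrile; the margin on that is 0.2 kcal/mol, the span's greatest distance from the median; such a margin leaves the continuum model's own error aside; at 0.2 kcal/mol the margin is over half of the median's 0.3 kcal/mol: the rule says which way the barrier shifts rather than how far.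

For the step at hand, 46.3 kcal/mol less 0.3 kcal/mol gives 46.0 kcal/mol, the very value computed in the conductor-like model of acetonitrile, to the tenth; with nothing taken off the gap would be 0.3 kcal/mol.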